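In both reactions the ketene `CO[CH:6]=[C:5]=O` carries a methoxy group on C6, and C5 is its carbonyl carbon. The partner is `C[C:2](Cl)=[C:8]=O` in the chloro member and `CC[C:2](C)=[C:8]=O` in the ethyl member. In each, C2 bears a methyl group and, beside it, the group that varies: chlorine or ethyl. The change therefore sits directly on a reacting atom, for C2 takes the new bond to C5. It also stands next to C8, the carbonyl carbon that takes the new bond to C6. C6-C8 and C5-C2 form, while C6-C5 and C2-C8 each drop to a single bond. The products `CO[C@H]1C(=O)[C@@](C)(Cl)C1=O` and `CC[C@]1(C)C(=O)[C@H](OC)C1=O` are four-membered rings with two carbonyl groups.

From these structures the forecaster reasoned that C6 would be the nucleophilic end, reaching toward C8, though it mistakenly credited this to the methoxy group rather than to the ketene's own polarisation. Whatever made C8 more electron-poor should then lower the barrier. Chlorine on C2 should pull density out of the cumulene and sharpen C8 as an acceptor. An ethyl group should feed density in and dull C8. The forecaster thought chlorine the compact group, and it expected ethyl to cost the approach more as C2 became quaternary. It concluded that both effects pointed the same way. The chloro member should therefore have the lower barrier, and the forecaster guessed a size for the gap.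

Unless something else is named, an energy here is an electronic energy at ωB97M-V/def2-TZVP on geometries from B3LYP-D3(BJ)/def2-SVP in the gas phase, and a barrier is counted from the separated molecules. On the direction of the effect, the blind forecast that the chloro member would have the lower barrier holds: the barrier in electronic energy above the separated molecules at ωB97M-V/def2-TZVP//B3LYP-D3(BJ)/def2-SVP in the gas phase for the chloro member, 9.2 kcal/mol, is lower than that for the ethyl member, 18.0 kcal/mol. Regarding its size, the blind forecast of 4.0 kcal/mol for the gap by which the chloro member would lie below the other, both barriers taken in electronic energy above the separated molecules at ωB97M-V/def2-TZVP//B3LYP-D3(BJ)/def2-SVP in the gas phase, came out 4.8 kcal/mol too small. In the calculation, the barrier in electronic energy above the separated molecules at ωB97M-V/def2-TZVP//B3LYP-D3(BJ)/def2-SVP in the gas phase of the chloro member lies 8.8 kcal/mol below that of the ethyl member.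

Now the two transition states. Bond orders are Wiberg bond orders in the IAO basis, at B3LYP-D3(BJ)/def2-SVP. The varied group sits on C2, and the bond to look at then is C5-C2. C5-C2 at the transition state of the chloro member, 2.98 Å, is longer than that bond at the transition state of the ethyl member, 2.90 Å, and the share of its change in bond order that C5-C2 has made at the transition state of the chloro member, 4%, is smaller than that at the transition state of the ethyl member, 10%. Then comes C6-C8, the bond at the neighbouring carbon. The share of its change in bond order that C6-C8 has made at the transition state of the chloro member, 49%, is smaller than that at the transition state of the ethyl member, 67%. Within each member, C6-C8 is further along than C5-C2 at the transition state of the chloro member, and at the transition state of the ethyl member, C5-C2 is less advanced than C6-C8. The transition state is early in both members. Where the step ends, the reaction energy in electronic energy between the separate, relaxed molecules of the two sides at ωB97M-V/def2-TZVP//B3LYP-D3(BJ)/def2-SVP in the gas phase for the ethyl member, -37.0 kcal/mol, and that for the chloro member, -37.6 kcal/mol, are about the same. The length of C6-C8 itself remains, with C6-C8 at the transition state of the chloro member, 1.94 Å, is longer than that bond at the transition state of the ethyl member, 1.75 Å.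

And the C6-C8 distance at the transition state: does it go along with the barrier?

In this pair the lower barrier in electronic energy above the separated molecules at ωB97M-V/def2-TZVP//B3LYP-D3(BJ)/def2-SVP in the gas phase goes with the longer C6-C8 distance at the transition state.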